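For the step `Cl[c:1]1o[cH:3][cH:5][cH:6]1.C1COC([CH:2]=[O:4])O1>>Cl[C@:1]12O[C@H:3]([CH:5]=[CH:6]1)[C@@H:2](C1OCCO1)[O:4]2`, how high is the barrier, how long are the two forming bonds at the transition state, and where does that transition state lie along the path?

The forecaster reasoned that the five-membered ring bearing the chlorine would have to give up its aromatic stabilisation. The step drawn here, read from left to right, is a hetero-Diels-Alder reaction of a diene with a heterodienophile. Partner A is `Cl[c:1]1[cH:6][cH:5][cH:3]o1`, which bears C1, C3, C5 and C6, and partner B is `[O:4]=[CH:2]C1OCCO1`, which bears C2 and O4.

Two bonds form, C3-C2 and C1-O4. In the drawn product C5-C6 rises to a double bond, while C3-C5, C6-C1 and C2-O4 each drop to a single bond. The chlorine stays on C1, and the ring with two oxygens stays on C2. The path taken here is exo, and the reacting atoms form a ring of six atoms at the transition state.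

The forecaster judged the carbonyl group of partner B a poor reactant for this ring closure. It argued that the oxygen lone pairs and the polar double bond would overlap badly with the ring of partner A. The forecaster expected scant driving force from the product, and it expected all of this to weigh on the barrier. For the lengths, the forecaster reasoned that C3 would attack the electrophilic carbonyl carbon C2 as a nucleophilic ring carbon. C3-C2 should therefore be short at the transition state, and the C1-O4 contact should lag and stay longer. The forecaster reasoned that the lost ring stabilisation and the weak driving force would shift the saddle point toward the product. It also thought that a short C3-C2 contact would point the same way. The forecaster concluded that the transition state would be late.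

The energies come first. Here the level is PBE0-D3(BJ)/def2-SVP//B3LYP-D3(BJ)/def2-SVP in the gas phase, energies are told in electronic energy and a barrier is measured from the separated molecules, save where something else is named. One set of structures, the saddle point and the minima on both sides as optimised at B3LYP-D3(BJ)/def2-SVP, gives a barrier in electronic energy above the separated molecules in the gas phase of 17.4 kcal/mol at B3LYP-D3(BJ)/def2-SVP, 23.3 kcal/mol at B3LYP/6-31G(d), 21.3 kcal/mol at M06-2X/def2-TZVP, 16.7 kcal/mol at PBE0-D3(BJ)/def2-TZVP and 13.5 kcal/mol at PBE0-D3(BJ)/def2-SVP. The blind forecast of 28.0 kcal/mol for the barrier in electronic energy above the separated molecules at PBE0-D3(BJ)/def2-SVP//B3LYP-D3(BJ)/def2-SVP in the gas phase came out 14.5 kcal/mol too high. The whole step carries a reaction energy that comes to -9.3 kcal/mol between the separate, relaxed molecules of the two sides, in electronic energy at PBE0-D3(BJ)/def2-SVP//B3LYP-D3(BJ)/def2-SVP in the gas phase. What does a continuum medium do to the climb? The barrier, counted from the separated molecules, moves by 0.8 kcal/mol on the way from the gas phase into the SMD (solvation model based on density) continuum model of acetonitrile, at B3LYP-D3(BJ)/def2-SVP, in electronic energy: the two values count as about the same. Where does the cost of the climb sit? Split by partner, the 27.1 kcal/mol of electronic energy to distort partner A, the 19.0 kcal/mol of electronic energy to distort partner B and the electronic interaction energy of -28.7 kcal/mol between them add up to the barrier of 17.4 kcal/mol in electronic energy above the separated molecules at B3LYP-D3(BJ)/def2-SVP in the gas phase. The electronic distortion energy of partner A at B3LYP-D3(BJ)/def2-SVP in the gas phase, 27.1 kcal/mol, is larger than that of partner B, 19.0 kcal/mol.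

Now the geometry of the saddle point. The bond between C3 and C2 stands at a C3-C2 distance of 1.57 Å at the product end of the path, and the optimised saddle point has a C3-C2 distance of 1.84 Å at the transition state. The forecast of 2.05 Å for C3-C2 came out 0.21 Å too long. The carbon-oxygen contact C1-O4 stands at a C1-O4 distance of 1.44 Å at the product end of the path, and the saddle point has a C1-O4 distance of 2.05 Å at the transition state. On this contact, the forecast of 2.30 Å for C1-O4 came out 0.25 Å too long.

The electrons are the last question. By bond order is meant the Wiberg bond order in the IAO basis, by charge the IAO charge, at B3LYP-D3(BJ)/def2-SVP. How much charge passes between the two molecules? Partner A has given up 0.30 e of charge at the transition state, and partner B has taken up 0.30 e of charge at the transition state. How far have the bonds come? In the calculation, the bond order of C3-C2 at the transition state, 0.60, is larger than that of C1-O4, 0.32. The bonds of the old ring show a bond order of 1.61 for C5-C6 at the transition state, a bond order of 1.19 for C3-C5 and a bond order of 1.22 for C6-C1. The carbonyl bond shows a bond order of 1.35 for C2-O4. C3-C2 has covered 63% of the way to its product bond order, and C1-O4 has covered 35% of the way to its product bond order. The two forming bonds have made 49% of their change in bond order on average, and the saddle point has a synchronicity of 0.71 at the transition state. The blind forecast that the transition state would be late does not hold: the transition state is central.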